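Which bonds have to be made and broken in `CCOc1cc[c:5]([N:6]=[N+:3]=[N-:9])[n:7]c1>>CCOc1cc[c:5]2[n:6][n:3][n:9][n:7]2c1`, and where does its barrier stand?

The bond to be made is N7-N9, between the pyridine nitrogen and the terminal nitrogen of the azide chain, and nothing on the drawn path has to be broken outright. The step drawn here, read from left to right, is an azide-tetrazole ring closure.

Start with the reactant, a pyridine ring with two substituents. The azide chain stands on C5, the ring carbon directly bonded to the ring nitrogen N7. The chain is joined to C5 through N6, and its atoms run N6, N3, N9. It is drawn with two double bonds, and N3-N9 is the outer of these. N3 carries a positive formal charge and N9 a negative one. C5 bears the chain and two ring bonds, and it has no hydrogen. N7 has its two ring bonds and no substituent. Going round the ring from C5 away from N7, there are two carbons bearing hydrogen, then the carbon that carries the ethoxy group, then one further carbon bearing hydrogen, which leads back to N7. The ethoxy group has no bond on the list of changes.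

The product holds the same atoms, with a new five-membered ring made of C5, N6, N3, N9 and N7. This ring shares the edge between C5 and N7 with the pyridine ring. N7 now bears three ring bonds, and the two formal charges are gone. C5-N6 gains double-bond character, and N3 and N9 stay bonded to each other as neighbours in the new ring.

Electronic energies in the gas phase, barriers from the reactant at its lowest located minimum; both levels on geometries from B3LYP-D3(BJ)/def2-SVP. 21.8 kcal/mol at B3LYP-D3(BJ)/def2-SVP, 21.8 kcal/mol at B3LYP-D3(BJ)/def2-TZVP: this step's barrier moves by 0.0 kcal/mol between the two. That move has a median of -0.1 kcal/mol in its class (355 steps computed alike) and runs from -0.5 kcal/mol to +0.7 kcal/mol in eight of ten: this step lies inside that span. The class's median move, -0.1 kcal/mol, is small: what counts on a next step of this class computed alike is the allowance: the barrier at B3LYP-D3(BJ)/def2-SVP with the median added came within 0.8 kcal/mol of the barrier at B3LYP-D3(BJ)/def2-TZVP in eight of ten or more of these steps. Held against this step: the sum, 21.7 kcal/mol, lies 0.1 kcal/mol from the barrier at B3LYP-D3(BJ)/def2-TZVP, 21.8 kcal/mol: inside the allowance.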